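Look at the two molecules in `C[CH:6]=[N+:1]=[N-:8].CCS(=O)(=O)[C:7]#[N:3]>>CCS(=O)(=O)[C:7]1=[N:3][N:8]=[N:1][C@H:6]1C` and start with what hangs on the reacting carbons: C6 of the left-hand molecule carries a methyl group, and C7 of the other carries a sulfonyl group with an ethyl chain on its sulfur.

The step drawn here, read from left to right, is a 1,3-dipolar cycloaddition of a diazo compound to a cyano group.

The diazo compound is diazoethane, `C[CH:6]=[N+:1]=[N-:8]`, a chain of C6, N1 and N8 in which N1 bears the formal plus charge and N8 the formal minus charge. Its partner is ethanesulfonyl cyanide, `CCS(=O)(=O)[C:7]#[N:3]`, whose cyano group is the triple bond C7-N3, with C7 at the carbon end and N3 at the nitrogen end. The product, `CCS(=O)(=O)[C:7]1=[N:3][N:8]=[N:1][C@H:6]1C`, is one neutral molecule with no formal charges, built on a five-membered ring of two carbons and three nitrogens that runs C6, C7, N3, N8, N1. Two new bonds close that ring: C6-C7 joins the carbon of one molecule to the carbon of the other, and N8-N3 joins the end nitrogen of the diazo unit to the nitrogen of the cyano group. No bond breaks outright. C6-N1 drops to a single bond, and C6 becomes a stereocentre, drawn as one of its two mirror forms. C7-N3, a triple bond on the left, is a double bond on the right.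

The class is one in which two molecules become one; the level is B3LYP-D3(BJ)/def2-SVP in the gas phase, for geometries and harmonic frequencies too; a reaction energy here is the product side's energy less the reactant side's, taken between the separate, relaxed molecules of the two sides; 298.15 K, every species an ideal gas at 1 atm. A correction of +17.8 kcal/mol leads from this step's reaction energy of -26.7 kcal/mol in electronic energy to -8.9 kcal/mol in free energy. By itself the entropy term is +15.1 kcal/mol: of two molecules' translation and rotation only one molecule's is left in the product; the remaining +2.7 kcal/mol of the correction comes from zero-point energy and thermal enthalpy. Class aside, over 22,021 computed steps in which two molecules become one, none larger than 28 non-hydrogen atoms, the median of the corrections is +18.1 kcal/mol and four in five fall between +16.1 kcal/mol and +19.7 kcal/mol; for a step whose class is not counted, that gives: electronic reaction energy plus 18.1 kcal/mol, margin 2.0 kcal/mol. The margin is too narrow for some kinds of joining, though, whose correction is only about 15 kcal/mol. Among 63 counted steps of this class the median correction is +17.2 kcal/mol; +15.9 kcal/mol to +17.8 kcal/mol holds four in five; the step told here stands at the upper end of that range. To estimate the reaction energy in free energy of a further step of this class, add 17.2 kcal/mol to its electronic reaction energy and allow 1.3 kcal/mol, that range's farthest reach from its median; the margins told here describe the correction's spread, not the reaction energy's accuracy. This step by the coarser rule: -8.6 kcal/mol, against -8.9 kcal/mol from the calculation, a gap of 0.3 kcal/mol, inside that rule's margin of 2.0 kcal/mol. With the class's median instead, -26.7 kcal/mol plus 17.2 kcal/mol makes -9.5 kcal/mol, 0.6 kcal/mol away from the computed -8.9 kcal/mol, inside the class's margin of 1.3 kcal/mol; on this step the rule by the count of molecules is the closer of the two.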